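`C[C@@H:6]1[C:1](=O)[CH:3]=[C:5]1C1OCCO1>>C/[CH:6]=[C:5](\C1OCCO1)[CH:3]=[C:1]=O`

`C[C@@H:6]1[C:1](=O)[CH:3]=[C:5]1c1cccnc1>>C/[CH:6]=[C:5](\c1cccnc1)[CH:3]=[C:1]=O`

The two reactions shown share their class: either one, taken from left to right as drawn, is an electrocyclic ring opening of a cyclobutenone to a vinylketene.

The single change between the two structures is the group on C5: the 1,3-dioxolan-2-yl member carries a 1,3-dioxolan-2-yl ring there, bound through the carbon between its two oxygen atoms, and the 3-pyridyl member carries a pyridine ring, bound through a ring carbon meta to the nitrogen. The left-hand side of each reaction is a cyclobutenone, a four-membered carbon ring with a ketone carbonyl and one ring double bond. Its ring atoms are C1, which bears the carbonyl oxygen, C3, C5 and C6, which bears the methyl group. The right-hand side of each reaction is a vinylketene, an open chain running from the methyl group through C6, C5 and C3 to C1 and its oxygen. In both reactions C1-C6 breaks. C1-C3 rises to a double bond, and C5-C6 rises to a double bond. C3-C5 drops to a single bond. The changed group stands on C5 on both sides, directly on an atom whose bonds change. It is next to C3 and C6, and C1 is further off.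

The four reaction energies are computed at B3LYP-D3(BJ)/def2-SVP for the gas phase; for both members the reaction energy is taken between the reactant and the product, each at its lowest located minimum, right-hand side less left-hand side; the structures of reactants and products were optimised once, at B3LYP-D3(BJ)/def2-SVP, and their harmonic frequencies come from that level too; lower means more negative or less positive, and a lower member is named only where the two differ by more than 1.0 kcal/mol; free energy is meant at 298.15 K, with each molecule as an ideal gas at 1 atm. In electronic energy the 1,3-dioxolan-2-yl member shows a reaction energy of -6.4 kcal/mol, the 3-pyridyl member one of 0.2 kcal/mol: a difference of 6.6 kcal/mol, and the 1,3-dioxolan-2-yl member lies lower. In free energy the reaction energy of the 1,3-dioxolan-2-yl member is -7.3 kcal/mol and that of the 3-pyridyl member -1.6 kcal/mol: the 1,3-dioxolan-2-yl member is lower in reaction energy by 5.7 kcal/mol. On paper, the 3-pyridyl member's reaction forwards and the 1,3-dioxolan-2-yl member's backwards add up to an exchange, whose energy is the 3-pyridyl member's reaction energy less the 1,3-dioxolan-2-yl member's. Between electronic energy and free energy the shifts in reaction energy are -0.9 kcal/mol for the 1,3-dioxolan-2-yl member, -1.8 kcal/mol for the 3-pyridyl member; the difference reads +6.6 kcal/mol in electronic energy and +5.7 kcal/mol in free energy and so changes by 0.9 kcal/mol. For this class the count runs over 275 pairs, which draw on 256 reactions: 0.5 kcal/mol is the median size of a difference's change, 2.0 kcal/mol that of a reaction energy's shift; in eight pairs out of ten the change is 1.0 kcal/mol or less; a lower member can be named in electronic energy in 198 pairs: in free energy the same member is lower in 188, the other in none, and the call is too close in 10; that count includes this pair. Given a further pair from this class, estimate the difference in free energy by the one in electronic energy; eight times out of ten the two lie within 1.0 kcal/mol; the ranking is kept in 188 of 198 ranked pairs; single reaction energies are shifted at least twice as much, 2.0 kcal/mol against 0.5 kcal/mol in the median; the accuracy of the harmonic treatment is not what these counts test. This pair: a change of 0.9 kcal/mol in the difference, within the 1.0 kcal/mol that covers eight pairs in ten; the ranking is the same both times: the 1,3-dioxolan-2-yl member lies lower in electronic energy and in free energy.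

How often such an estimate holds was counted on some computed cases of the class; for further cases it may hold less often.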